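How much does it cost this molecule to reach its saddle point, and where on the way does that point lie? Start with the drawing: `C[Si](C)(C)C[CH2:7][C:8]Cl>>C[Si](C)(C)C/[CH:7]=[CH:8]\Cl`. The step drawn here, read from left to right, is a 1,2-shift of hydrogen in a singlet carbene.

Now read the structures with me, and keep your eye on three atoms: H7, C7 and C8. On the left, C8 is bound only to C7 and to chlorine. C7 carries two hydrogens, H7 among them, and its other neighbour is a methylene group that bears the trimethylsilyl group. On the right, the former H7 stands on C8 beside the chlorine. What has to change? H7-C7 breaks, H7-C8 forms as a new bond, and C7-C8 rises to a double bond. The silicon end of the molecule keeps all its bonds.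

So what do you ask next? How long are the two bonds to H7 at the saddle point, and how far has each one come? You begin from H7-C7 at 1.12 Å at the reactant end of the path. In the optimised saddle structure, the calculation has H7-C8 at 1.39 Å and H7-C7 at 1.26 Å at the transition state. The path closes with H7-C8 at 1.09 Å at the product end of the path.

Turn now to bond orders and charges, and note that the charges are IAO charges and the bond orders are of Wiberg's kind, in the IAO basis, at B3LYP-D3(BJ)/def2-SVP. H7-C8 stands at 36% of its change in bond order at the transition state, and H7-C7 stands at 39% of its change in bond order. The bond between the two carbons shows a C7-C8 bond order of 1.39. Where between reactant and product does this place the structure? The saddle point is early. Does the path pause anywhere? Along the path the bonds change in one stage. What does the motion across the saddle look like? The structure has a single imaginary frequency of 942i cm-1, and of the stretching of the two forming and breaking bonds in the imaginary mode, H7-C8 makes up 68%.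

Which carbon takes up electrons as the hydrogen crosses over? The calculation pairs C8 with a charge of -0.16 e at the reactant end of the path with C8 with a charge of -0.26 e at the transition state. On the neighbouring carbon it pairs C7 with a charge of -0.25 e at the reactant end of the path with C7 with a charge of -0.14 e at the transition state.

Now back to the price you were asked about. The level is ωB97M-V/def2-TZVP//B3LYP-D3(BJ)/def2-SVP in the gas phase and the energies are given in enthalpy, unless something else is named; a barrier is counted from the minimum at the reactant end of the path. The climb to the saddle point comes out as a 2.4 kcal/mol barrier in enthalpy above the minimum at the reactant end of the path at ωB97M-V/def2-TZVP//B3LYP-D3(BJ)/def2-SVP in the gas phase. And where does the step end, once the hydrogen has arrived? The calculation closes the path with a reaction energy of -60.2 kcal/mol in enthalpy between the minima at the two ends of the path at ωB97M-V/def2-TZVP//B3LYP-D3(BJ)/def2-SVP in the gas phase.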